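Which bonds are made and broken, and between which labelled atoms, in the step `C[Se@@:6]([CH2:5][C:2](c1ccc(F)cc1)=[CH2:7])=[O:4]>>C[Se:6][O:4][CH2:7][C:2](c1ccc(F)cc1)=[CH2:5]`?

The bond C7-O4 has to be made and the bond C5-Se6 has to be broken. The step drawn here, read from left to right, is a [2,3]-sigmatropic rearrangement of an allylic sulfoxide or selenoxide (the Mislow-Evans type).

The reactant `[CH2:7]=[C:2]([CH2:5][Se@:6](C)=[O:4])c1ccc(F)cc1` is a selenoxide: Se6 carries a methyl group, a double bond to O4 and the methylene carbon C5, and it is drawn with a defined configuration. C5 is joined to C2, and C2 is the inner carbon of a terminal alkene whose methylene end is C7. C2 also bears a phenyl ring with a fluorine atom para to C2. This aryl group and the methyl group on Se6 hold none of the bonds that change. C5 and C7 each carry two hydrogens and no further substituent.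

C7-O4 forms, joining the terminal carbon of the alkene to oxygen, and C5-Se6 breaks, which takes selenium off C5. Se6-O4 drops to a single bond. C7-C2 drops to a single bond, and C2-C5 rises to a double bond. At the saddle point the reacting atoms C2, C5, Se6, O4 and C7 form a ring of five atoms.

What is new in the product `[CH2:5]=[C:2]([CH2:7][O:4][Se:6]C)c1ccc(F)cc1` is the chain of Se6, O4 and C7: Se6 now bears the methyl group and O4 alone, with no configuration drawn, and the methylene end of the alkene is now C5.

Barriers from the reactant at its lowest located minimum, in electronic energy, in the gas phase, on geometries optimised at B3LYP-D3(BJ)/def2-SVP. At B3LYP-D3(BJ)/def2-SVP this step's barrier is 8.5 kcal/mol, at ωB97M-V/def2-TZVP 16.3 kcal/mol: a move by +7.8 kcal/mol. Of its class 99 steps are computed alike: for them that move has a median of +12.1 kcal/mol, and eight of ten lie between +7.3 kcal/mol and +13.6 kcal/mol: this step lies inside that span. What to allow for on a next step of this class computed alike: 4.8 kcal/mol around the barrier at B3LYP-D3(BJ)/def2-SVP with the class's median added, as in eight of ten or more of these steps. On this step itself 8.5 kcal/mol with the median added gives 20.6 kcal/mol, 4.3 kcal/mol from the 16.3 kcal/mol at ωB97M-V/def2-TZVP: within that allowance; with nothing added the two barriers lie 7.8 kcal/mol apart; this step is one of the 99 steps counted.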